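The forecaster thought of a thermal cycloaddition on seeing these two structures. Let us write them on the board: partner A is `C[CH:4]=[C:6]=O`, which bears C4 and C6, and partner B is `[O:9]=[CH:7]C(F)F`, which bears C7 and O9. Partner A carries a methyl group on C4, and partner B carries a difluoromethyl group on C7. Two bonds form, C4-C7 and C6-O9. The product we draw at the right of the board is a four-membered ring, a lactone.

Let us stay with the forecaster for a while and follow the thought from there. The forecaster reasoned that C6 should be strongly electrophilic and that C4 should be nucleophilic. It thought the two bonds would form in one concerted but strongly asynchronous event. The forecaster pictured the lone pair of O9 reaching toward C6. It reasoned that the pi system of partner A would engage C7 meanwhile. The forecaster expected C6-O9 to be already short at the transition state. It expected C4-C7 to be still long there, since that bond should develop mostly as the ring closes.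

And what height would such a path have? The forecaster argued that an uncatalysed cycloaddition of this kind should pay for its twisted approach. It expected the difluoromethyl group to make C7 more electrophilic. That should bring the barrier down from what an unactivated aldehyde would show. The forecaster concluded with one figure for the barrier from these two thoughts. The forecaster pictured one bond largely made and the other still long. It concluded that the transition state would sit near the middle of the path.

Now we open the calculation, where the path has a single stage. So we have one saddle point to look at, and we go to it directly. We start with the carbon pair, where the optimised structure has C4-C7 at 2.15 Å at the transition state. The forecast of 2.30 Å for C4-C7 came out 0.15 Å too long, which counts as a hit. The carbon and oxygen pair comes next, with C6-O9 at 1.99 Å. The forecast of 1.85 Å for C6-O9 came out 0.14 Å too short, which counts as a hit. Beside these two entries we write C4-C7 at 1.55 Å at the product end of the path and C6-O9 at 1.38 Å.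

Lengths alone leave us wanting a scale for bonding, so we fix one on the board. The bond orders are of Wiberg's kind, in the IAO basis and the charges are IAO charges, at B3LYP-D3(BJ)/def2-SVP. On that scale the new contacts stand at a bond order of 0.35 for C4-C7 at the transition state and a bond order of 0.30 for C6-O9. The old bonds of the two partners come in with a bond order of 1.36 for C4-C6 and a bond order of 1.45 for C7-O9. How far along is all of this? C4-C7 has made 35% of its change in bond order, and C6-O9 has made 29% of its change in bond order. On this scale the guess that C6-O9 would be largely made and ahead of C4-C7 does not hold, and the event is less asynchronous than forecast. The two forming bonds have made 32% of their change in bond order on average. That brings us to the look of the saddle point: the blind forecast that the transition state would be central does not hold: the transition state is early.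

Which way does charge move at this point? Partner A has given up 0.17 e of charge at the transition state, and partner B has taken up 0.17 e of charge at the transition state. Let us look at the atoms that meet. For the oxygen we note O9 with a charge of -0.34 e at the reactant end of the path and O9 with a charge of -0.46 e at the transition state. Turning to partner A, we note C4 with a charge of -0.35 e at the reactant end of the path and C4 with a charge of -0.27 e at the transition state. The frontier orbitals go on the board as well, with the HOMO of partner A at -6.2 eV at B3LYP-D3(BJ)/def2-SVP and the LUMO of partner B at -1.9 eV at B3LYP-D3(BJ)/def2-SVP. The gap from the HOMO of partner B to the LUMO of partner A at B3LYP-D3(BJ)/def2-SVP, 6.9 eV, is larger than the gap from the HOMO of partner A to the LUMO of partner B at B3LYP-D3(BJ)/def2-SVP, 4.3 eV.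

What remains is the energy, and for that we agree on our terms. What follows is electronic energy with zero-point energy at ωB97M-V/def2-TZVP on geometries from B3LYP-D3(BJ)/def2-SVP in the gas phase wherever nothing else is named, with each barrier counted from the separated molecules. From the two molecules to the ring we have a reaction energy in electronic energy with zero-point energy between the separate, relaxed molecules of the two sides at ωB97M-V/def2-TZVP//B3LYP-D3(BJ)/def2-SVP in the gas phase that comes to -33.0 kcal/mol. Then we split the energy at the saddle point into what each partner pays for its shape and what the two then do for each other. The 15.7 kcal/mol of electronic energy to distort partner A, the 7.6 kcal/mol of electronic energy to distort partner B and the electronic interaction energy of -6.2 kcal/mol between them add up to the barrier of 17.1 kcal/mol in electronic energy above the separated molecules at B3LYP-D3(BJ)/def2-SVP in the gas phase. One number is left for us to write down, and the climb comes out as a barrier of 22.1 kcal/mol in electronic energy with zero-point energy above the separated molecules at ωB97M-V/def2-TZVP//B3LYP-D3(BJ)/def2-SVP in the gas phase. The blind forecast of 28.0 kcal/mol for the barrier in electronic energy with zero-point energy above the separated molecules at ωB97M-V/def2-TZVP//B3LYP-D3(BJ)/def2-SVP in the gas phase came out 5.9 kcal/mol too high.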